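What sits on the atoms that must react? In `C[c:6]1[n:9][n:10][cH:11][n:5][n:4]1`, C6 carries a methyl group and C11 a single hydrogen. In `[CH2:8]=[C:7](COC)C(=O)OC`, C7 carries the ester group and the methoxymethyl group, and C8 is a bare methylene end. Drawn with its labels, the step is `C[c:6]1[n:9][n:10][cH:11][n:5][n:4]1.COC[C:7](C(=O)OC)=[CH2:8]>>COC[C@@:7]1(C(=O)OC)[C@@:6]2(C)[N:9]=[N:10][C@H:11]([N:5]=[N:4]2)[CH2:8]1`.

The step drawn here, read from left to right, is a Diels-Alder reaction of an azine with an alkene.

As drawn, two bonds form, C6-C7 and C11-C8. C7-C8 drops to a single bond, and N4-N5 and N9-N10 each rise to a double bond. C6 and C11 stay linked through N4-N5 on one side and through N9-N10 on the other.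

What could one trust from these drawings alone? The forecaster reasoned that both new bonds would form over one saddle, in a single stage. It reasoned that C11 and C8 should carry the largest frontier coefficients of their partners. The forecaster expected C6 and C7 to match poorly, since both would become quaternary. It concluded that C11-C8 should change before C6-C7. The forecaster reasoned that the step would be strongly exothermic, so the transition state should lie midway. The forecaster argued that a mismatch of polarity and the C6-C7 closure should push the barrier up.

For the calculation, unless something else is named, an energy here is an electronic energy at B3LYP-D3(BJ)/def2-SVP in the gas phase, and a barrier is counted from the complex of the two partners. The bond orders are of Wiberg's kind, in the IAO basis.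

On the climb, how far apart stand C6 and C7, and how far C11 and C8? At 26% of the stretch of the path in which the bonds change the electronic energy at B3LYP-D3(BJ)/def2-SVP in the gas phase is 13.3 kcal/mol above the complex of the two partners, with C6-C7 at 2.58 Å (bond order 0.09), C11-C8 at 2.33 Å (0.15).

Is there one saddle on the way to C6-C7 and C11-C8, or an intermediate between? The blind forecast that the path would run in one stage holds: the path has a single stage.

Where, then, does the transition state lie? The transition state comes at 51% of the stretch of the path in which the bonds change. The blind forecast that the transition state would be central does not hold: the two forming bonds have made 39% of their change in bond order at the transition state, on average: by that measure (under 40% early, over 60% late) it is early; where it lies on the way, in per cent of the stretch, is another measure.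

Which of C11-C8 and C6-C7 is further along at that saddle? At the transition state, C11-C8 is further along than C6-C7. Does that fix the sequence along the path? The blind forecast that C11-C8 would change before C6-C7 along the path has the numbers leaning for it: they put C11-C8 ahead, though not by enough on every measure for a firm call.

How high is that saddle? The calculation gives a barrier in electronic energy above the complex of the two partners at ωB97M-V/def2-TZVP//B3LYP-D3(BJ)/def2-SVP in the gas phase that comes to 20.4 kcal/mol. The path itself shows a barrier in electronic energy above the complex of the two partners at B3LYP-D3(BJ)/def2-SVP in the gas phase that comes to 18.6 kcal/mol. The blind forecast of 22.0 kcal/mol for the barrier in electronic energy above the complex of the two partners at B3LYP-D3(BJ)/def2-SVP in the gas phase came out 3.4 kcal/mol too high.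

And C6-C7 and C11-C8 at the close of the stretch? At 100% of the stretch of the path in which the bonds change the electronic energy at B3LYP-D3(BJ)/def2-SVP in the gas phase is 3.1 kcal/mol below the complex of the two partners, with C6-C7 at 1.74 Å (bond order 0.81), C11-C8 at 1.56 Å (0.93).

The point at 100% of that stretch is not the path's end: its energy stands 5.8 kcal/mol above the minimum at the product end of the path. The path closes with a reaction energy in electronic energy between the minima at the two ends of the path at B3LYP-D3(BJ)/def2-SVP in the gas phase that comes to -8.9 kcal/mol. For steps of this kind the more reliable ωB97M-V/def2-TZVP puts the reaction energy about 6 kcal/mol lower than B3LYP-D3(BJ)/def2-SVP does, which would make it about -15 kcal/mol for this step.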